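Both paths start from the same two molecules, the diene `C1CC12[CH:5]=[CH:6][CH:9]=[CH:8]2` and the unsaturated aldehyde `C/[CH:3]=[CH:1]/C=O`. In the diene, C5 and C8 are the ends of the diene unit, each bonded to the spiro carbon of the three-membered ring, and C6 and C9 lie between them. In the aldehyde, C3 carries the methyl group and C1 carries the aldehyde group. Two bonds form on each path, C5-C3 and C8-C1. C6-C9 rises to a double bond, while C5-C6, C9-C8 and C3-C1 each drop to a single bond. The drawn product has a six-membered ring of C5, C6, C9, C8, C1 and C3, bridged between C5 and C8 by the spiro carbon, which keeps its three-membered ring. At the transition state the reacting atoms form a ring of six atoms on each path, and in each transition state the aldehyde's carbonyl group is s-cis to the reacting C3-C1 double bond.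

The fork lies in the name of the path: one is exo, `C1CC12[CH:5]=[CH:6][CH:9]=[CH:8]2.C/[CH:3]=[CH:1]/C=O>>C[C@H:3]1[C@@H:5]2C3(CC3)[C@@H:8]([CH:9]=[CH:6]2)[C@@H:1]1C=O`, and the other is endo, `C1CC12[CH:5]=[CH:6][CH:9]=[CH:8]2.C/[CH:3]=[CH:1]/C=O>>C[C@H:3]1[C@H:5]2C3(CC3)[C@H:8]([CH:9]=[CH:6]2)[C@@H:1]1C=O`. The two products differ in the configuration drawn at C5 and C8 and share the one drawn at C3 and C1. Three questions stand open. How far has each new bond come at each saddle point? How high is the barrier on each path? And what sets the two transition states apart?

Throughout, the bond orders are of Wiberg's kind, in the IAO basis and the charges are IAO charges, at B3LYP-D3(BJ)/def2-SVP. The exo path reaches its saddle point with C5-C3 at 2.03 Å and C8-C1 at 2.45 Å at the exo transition state. The endo path reaches its own with C5-C3 at 2.00 Å and C8-C1 at 2.51 Å at the endo transition state.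

With both structures in hand, the energies come next. What follows is electronic energy at ωB97M-V/def2-TZVP on geometries from B3LYP-D3(BJ)/def2-SVP in the gas phase wherever nothing else is named, with each barrier counted from the separated molecules. The two paths start from one common zero. For the barriers, the barrier in electronic energy above the separated molecules at ωB97M-V/def2-TZVP//B3LYP-D3(BJ)/def2-SVP in the gas phase on the exo path, 18.4 kcal/mol, and that on the endo path, 18.0 kcal/mol, are about the same. As for the gap, the barrier in electronic energy above the separated molecules at ωB97M-V/def2-TZVP//B3LYP-D3(BJ)/def2-SVP in the gas phase of the endo path and that of the exo path lie 0.4 kcal/mol apart, which counts as about the same. On the question of exo against endo, the endo path and the exo path lie too close to name a winner.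

The transition states themselves remain to be compared, one question at a time. How long is C8-C1 on each path? C8-C1 at the endo transition state, 2.51 Å, is longer than that bond at the exo transition state, 2.45 Å. Which of the two new bonds has come further on each path? At the exo transition state, C5-C3 is further along than C8-C1, and at the endo transition state, C5-C3 is further along than C8-C1. Where do the saddle points stand between the starting molecules and the products? In the calculation, the transition state is early in both paths. What of the four carbons that take part in the new bonds? For these atoms, the two paths are about the same in the charge on C5, the charge on C8, the charge on C3 and the charge on C1, all at the transition state.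

The products can be compared as well: the reaction energy in electronic energy between the separate, relaxed molecules of the two sides at ωB97M-V/def2-TZVP//B3LYP-D3(BJ)/def2-SVP in the gas phase on the exo path, -23.1 kcal/mol, and that on the endo path, -22.4 kcal/mol, are about the same. The geometries also carry energies of their own: the barrier in electronic energy above the separated molecules at B3LYP-D3(BJ)/def2-SVP in the gas phase on the exo path, 12.0 kcal/mol, and that on the endo path, 12.2 kcal/mol, are about the same.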